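Seeing `[OH:6]C(c1cc2c(nccc2[nH]1)-c1ccccc1)(C)C.CN(C)c1cc[n+:9]([C:7](=O)C)cc1.CC(C)C([O-:1])=O>>O=[C:7]([O:6]C(c1cc2c(ccnc2-c2ccccc2)[nH]1)(C)C)C.[OH:1]C(C(C)C)=O.CN(c1cc[n:9]cc1)C`, the forecaster thought of a single base-assisted act at the acetyl carbon C7. The change drawn is an acyl transfer from an acyl pyridinium ion to an alcohol, with a carboxylate taking the proton. The forecaster was shown the structures, the bonds that change, the method and the questions, but no number.

What has to be known about the barrier? The forecaster reasoned that the acetyl dimethylaminopyridinium should be a very good electrophile, although its dimethylamino group should stabilize it somewhat. The forecaster reasoned that the isobutyrate should be a strong base. The forecaster expected a large driving force from neutralizing the charges. Against this, the forecaster argued that the fully substituted alcohol carbon would make the approach to C7 harder, with two methyl groups and the fused ring system beside O6. The forecaster also expected the ion pair to give up part of its stabilization when the carboxylate moved into position for the proton. The forecaster judged the barrier from this balance.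

What should the transition state look like? The forecaster pictured the new O6-C7 bond as long but well developed. The forecaster reasoned that O6 would become nucleophilic only as it lost its proton to the strong carboxylate base. The forecaster therefore expected O6-H6 to be clearly stretched, with H6 closer to O6 than to O1.

Those are the claims to test. OrbMol v2 (a neural network potential) gave energies and geometries. The potential aims to copy ωB97M-V/def2-TZVPD. A small network trained on related steps at the potential's target DFT level corrected each electronic energy. The zero is the path's first minimum, in gas-phase electronic energy; at the reactant end the molecules form one complex.

Does the step give energy back at all? It comes with a reaction energy of -5.4 kcal/mol from the first minimum to the last, with the products together as one complex. What is the barrier? The computation returns an activation barrier of 16.7 kcal/mol. The blind forecast of 12.0 kcal/mol for the barrier ended up 4.7 kcal/mol too low. The start is one located arrangement of the partners, in one conformer, which need not be the lowest.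

What happens at the nitrogen? The bond C7-N9 breaks. The optimised structures show C7-N9 measuring 1.47 Å at the path's start and C7-N9 measuring 1.57 Å in the transition state. Where does the proton stand relative to O1? H6-O1 is the new bond at the carboxylate. The computed geometries give an H6-O1 length of 1.08 Å in the transition state and H6-O1 measuring 0.98 Å at the path's product end. How far have these two bonds changed? Wiberg bond orders were taken from GFN2-xTB. For this pair the calculation finds a C7-N9 bond order of 0.75 at the saddle point and an H6-O1 bond order of 0.61.

Now the bond of the attack itself, O6-C7, which forms. Its computed values are O6-C7 measuring 1.37 Å at the end of the path and O6-C7 measuring 1.82 Å at the transition state. The forecast of 1.72 Å for O6-C7 turned out 0.10 Å too short. The same structure carries an O6-C7 bond order of 0.47.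

One question remains: what has become of the hydroxyl bond? O6-H6 breaks. The saddle structure has an O6-H6 bond order of 0.21. In length, the geometries give O6-H6 of length 0.99 Å at the reactant end and O6-H6 measuring 1.42 Å at the saddle point. The forecast of 1.20 Å for O6-H6 was 0.22 Å too short. The guess that H6 would be closer to O6 than to O1 did not hold: at the saddle point it is closer to O1. Zero-point energy is not part of the electronic energies, and a hydrogen moves in this step. A hydrogen bond that is not drawn joins a hydrogen on nitrogen that stays on its atom to O1 at all three points. At the end of this path the pyridine has left the carbon; a shallow tetrahedral adduct on the way is not ruled out at the reference level.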